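`Cl[C:9]#[N+:5][O-:1].CC(C)(C)/[CH:7]=[CH:3]/[N+](=O)[O-]`

Two new bonds have to be made: C9-C7 forms between the carbon of the nitrile oxide and one alkene carbon, and O1-C3 forms between the oxygen of the nitrile oxide and the other alkene carbon. Nothing is broken outright, but C9-N5 drops to a double bond and C7-C3 drops to a single bond. Written out with its labels, the whole change is `Cl[C:9]#[N+:5][O-:1].CC(C)(C)/[CH:7]=[CH:3]/[N+](=O)[O-]>>CC(C)(C)[C@@H:7]1[C:9](Cl)=[N:5][O:1][C@H:3]1[N+](=O)[O-]`.

One partner is the nitrile oxide `Cl[C:9]#[N+:5][O-:1]`, a chain of four heavy atoms. Chlorine stands on C9, C9 is triple-bonded to N5, and O1 hangs on N5. N5 carries the positive formal charge and O1 the negative one. The chlorine is the one substituent on this molecule, and it stands directly on a reacting carbon.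

The other partner is the alkene `CC(C)(C)/[CH:7]=[CH:3]/[N+](=O)[O-]`, drawn as the (E) isomer. C7 carries one hydrogen and a tert-butyl group. C3 carries one hydrogen and a nitro group. Each alkene carbon therefore has one substituent attached right at the reacting site.

The product `CC(C)(C)[C@@H:7]1[C:9](Cl)=[N:5][O:1][C@H:3]1[N+](=O)[O-]` is a five-membered ring with an oxygen and a nitrogen next to each other. The ring runs O1, N5, C9, C7, C3 and closes back on O1. Every group stays on the carbon it started on. The chlorine is on C9, now the ring carbon double-bonded to N5. The tert-butyl group is on C7, now a ring carbon between C9 and C3, and so it ends up next to the chlorine-bearing carbon. The nitro group is on C3, which now also carries the ring oxygen O1. C7 and C3 each keep their hydrogen and are drawn as stereocentres. The formal charges on N5 and O1 are gone from the product, and the nitro group keeps its own as drawn. The same five atoms make up the ring of the transition state.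

As drawn, this reaction is a 1,3-dipolar cycloaddition of a nitrile oxide to an alkene; a card of that class is counted over 37 such reactions that we have computed ourselves, each with a path that joins its two ends; all of them pair a nitrile oxide with an (E)-1,2-disubstituted alkene, come from parent structures in which the group on the nitrile oxide's carbon and the (E) group on the beta carbon of the nitroalkene are varied, and have 13 to 16 non-hydrogen atoms in all. A barrier counts from the separated molecules; all energies are electronic, at ωB97M-V/def2-TZVP//B3LYP-D3(BJ)/def2-SVP in the gas phase. The card's barriers have a median of 11.5 kcal/mol; eight of ten lie between 8.7 kcal/mol and 14.1 kcal/mol. As an estimate for a member left out, the median of the others has a mean absolute error of 1.8 kcal/mol; for 65% of the members it lies within two kcal/mol. This reaction's own estimate, made without it, is 11.5 kcal/mol. Calculated, the barrier is 10.2 kcal/mol. Against the card's middle eight tenths this barrier lies inside the span. At 1.3 kcal/mol too high, the estimate's miss is about as large as the card's mean error of 1.8 kcal/mol. At the saddle point, C9-C7 measures 2.10 Å to 2.23 Å in eight of ten of the card's reactions, 2.18 Å by the card's estimate and 2.23 Å in the calculation; O1-C3 measures 2.22 Å to 2.42 Å in eight of ten of the card's reactions, 2.31 Å by the card's estimate and 2.34 Å in the calculation. Judged by how far the bond changes have come, the transition state is early.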